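Start from the drawing. In `C[S@@+:6]([CH2-:1])[CH2:3][CH3:9]>>C[S:6][CH3:1].[CH2:3]=[CH2:9]`, S6 is a stereocentre as drawn and carries the formal plus charge and three carbons: a methyl group, C1, a methylene end with the formal minus charge, and C3, the methylene of an ethyl group. C9 is that ethyl group's methyl carbon, and H9 is one of its three hydrogens. As drawn, from left to right, this step is an alpha',beta elimination of a free sulfonium ylide over five centres, the ylide carbon taking the beta hydrogen, giving an alkene and a sulfide. The C1-H9 bond forms and the C9-H9 bond breaks. The C3-S6 bond breaks as well, leaving a neutral S6 with two methyl groups: that is dimethyl sulfide, `C[S:6][CH3:1]`, where C1 carries three hydrogens. C3 and C9 leave as neutral ethene, `[CH2:3]=[CH2:9]`, each with two hydrogens. The C3-C9 bond rises to a double bond. The level is B3LYP-D3(BJ)/def2-SVP throughout, and the kind of energy is electronic; nothing was optimised in a solvent model: the gas-phase geometries are kept, and the energy in such a model is computed on them as they are; the zero of every barrier is the reactant at its lowest located minimum. For this step the calculation gives a barrier of 10.4 kcal/mol in the gas phase and of 12.2 kcal/mol in a conductor-like polarizable continuum model of acetonitrile; that makes a shift of +1.8 kcal/mol. Across the 62 steps counted in this class, the same change of medium shifts the barrier by +1.2 kcal/mol in the median, and by +0.3 kcal/mol to +2.2 kcal/mol in eight of ten; this step, itself counted, lies within that span. With a further step of the class in view, the estimate of the barrier in the conductor-like model of acetonitrile is the value in the gas phase plus 1.2 kcal/mol, the margin being 1.0 kcal/mol, the farthest that the span runs from its median; the margin tells how well the one medium's barrier can stand in for the other's, nothing on the continuum model's accuracy; more than half of the median shift is margin here (1.0 kcal/mol of 1.2 kcal/mol): the direction carries to a further step, the size much less so. This step's barrier by the rule is 10.4 kcal/mol plus 1.2 kcal/mol, which is 11.6 kcal/mol, while the conductor-like model of acetonitrile gives 12.2 kcal/mol, and that leaves 0.6 kcal/mol, inside the margin; with nothing added the gap would be 1.8 kcal/mol. On the same geometries the more reliable ωB97M-V/def2-TZVP gives this step a gas-phase barrier of 19.3 kcal/mol.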